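`CC(C)[C:6]1=[C:1](Cl)[C:2](=[O:4])[C:8](=[O:5])[O:9]1>>CC(C)[C:6]([C:1](Cl)=[C:2]=[O:4])=[O:9].[C-:8]#[O+:5]`

`FC(F)[C:6]1=[C:1](Cl)[C:2](=[O:4])[C:8](=[O:5])[O:9]1>>[O+:5]#[C-:8].FC(F)[C:6](=[O:9])[C:1](Cl)=[C:2]=[O:4]`

The pair shown is made of two reactions of a single class: each time, from left to right as drawn, a loss of carbon monoxide from a furan-2,3-dione to an alpha-oxoketene.

In the isopropyl member and the difluoromethyl member alike, the left-hand side is a single molecule: a five-membered ring of O9, C6, C1, C2 and C8, with chlorine on C1 and two oxygens outside the ring, O4 on C2 and O5 on C8. The right-hand side is two molecules: carbon monoxide, made of C8 and O5, and an open chain in which C6 carries O9 as a ketone oxygen, and C1 carries the chlorine and the ketene unit of C2 and O4. Two bonds are gone, O9-C8 and C8-C2, and the ring with them. No pair of atoms is bonded on the right that is unbonded on the left. O9-C6 rises to a double bond, and so does C2-C1. C8-O5 rises to a triple bond. C1-C6 drops to a single bond. The one group changed stands on C6: an isopropyl group in the isopropyl member, a difluoromethyl group in the difluoromethyl member. On each side it sits on an atom whose bonds change. On the left, O9 and C1 are the ring neighbours of C6, and C8 and C2 lie further off.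

Neither the kind of energy nor the medium changes: each number is an electronic reaction energy in the gas phase; right-hand side less left-hand side, taken between the separate, relaxed molecules of the two sides: that is either member's reaction energy; the structures of reactants and products were optimised once, at B3LYP-D3(BJ)/def2-SVP, and both levels use them; lower means further towards the negative; at 1.0 kcal/mol or less apart, two reaction energies are too close to call.

Taken at B3LYP-D3(BJ)/def2-SVP, the reaction energy is 25.3 kcal/mol in the isopropyl member's case and 20.9 kcal/mol in the difluoromethyl member's: the difluoromethyl member is lower in reaction energy by 4.4 kcal/mol.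

The reaction energies at B3LYP-D3(BJ)/def2-TZVP are 19.7 kcal/mol (the isopropyl member) and 14.0 kcal/mol (the difluoromethyl member): the difluoromethyl member is lower in reaction energy by 5.7 kcal/mol.

Run the difluoromethyl member's reaction forwards and the isopropyl member's backwards, on paper: the energy of that exchange is the difluoromethyl member's reaction energy less the isopropyl member's.

Between B3LYP-D3(BJ)/def2-SVP and B3LYP-D3(BJ)/def2-TZVP the shifts in reaction energy are -5.6 kcal/mol for the isopropyl member, -6.9 kcal/mol for the difluoromethyl member; that takes the difference from -4.4 kcal/mol to -5.7 kcal/mol: a change of 1.3 kcal/mol.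

For 391 counted pairs from 284 reactions of the class, by size, reaction energies shift by 6.5 kcal/mol in the median and differences change by 0.3 kcal/mol; eight in ten differences change by no more than 0.7 kcal/mol; of 231 pairs with a lower member at B3LYP-D3(BJ)/def2-SVP, that member is still the lower at B3LYP-D3(BJ)/def2-TZVP in 220, the other one in none, and the call is too close in 11; the pairs counted for the class include this pair.

Given a further pair from this class, carry the difference at B3LYP-D3(BJ)/def2-SVP over unchanged; eight times out of ten the difference at B3LYP-D3(BJ)/def2-TZVP lies within 0.7 kcal/mol of that; of the 231 ranked pairs the ranking survives in 220; single reaction energies are shifted at least twice as much, 6.5 kcal/mol against 0.3 kcal/mol in the median; whether either level is right in itself, these counts do not say.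

For this pair the rule is off by 1.3 kcal/mol, a miss outside the 0.7 kcal/mol that covers eight pairs in ten; the difluoromethyl member stays the lower member, at B3LYP-D3(BJ)/def2-SVP and at B3LYP-D3(BJ)/def2-TZVP.

How often such an estimate holds was counted on some computed cases of the class; for further cases it may hold less often.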